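Both reactants, the methyl member `CC1(C)C[C@H:9]2[N:8]=[N:3][C@:4]1(C)[N:6]=[N:1]2` and the acetyl(methyl)amino member `CC(=O)N(C)[C@]1(C)C[C@H:9]2[N:1]=[N:6][C@:4]1(C)[N:3]=[N:8]2`, are bicyclic compounds with the same reacting core. Bridgehead carbon C4 carries a methyl group and bridgehead carbon C9 a hydrogen. Three bridges of two atoms each join them: a methylene with a quaternary carbon, the azo unit of N8 and N3, and the azo unit of N1 and N6. The one change sits on the quaternary carbon, which is bonded to C4 and bears a methyl group in both members; its second substituent is the varied group, methyl in one member and acetyl(methyl)amino in the other. That carbon stands next to a reacting atom and gains or loses no bond itself. In the reaction, C4-N6 and N1-C9 break, and N1 and N6 leave as dinitrogen. In the remaining skeleton, C4-N3 rises to a double bond, C9-N8 rises to a double bond, and N8-N3 drops to a single bond; in the departing dinitrogen, N1-N6 rises to a triple bond. The organic product is a six-membered ring, `CC1=NN=CCC1(C)C` in the methyl member and `CC(=O)N(C)[C@]1(C)CC=NN=C1C` in the acetyl(methyl)amino member.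

The forecaster reasoned that a substituent one carbon away from the bridgehead would act through weak effects alone. It reasoned that the amide nitrogen would withdraw electron density inductively and slightly disfavour any loss of electron density at C4. It expected the acetyl(methyl)amino group to sit less easily in the compact reactant than in the product, and it reasoned that partial release at the transition state would slightly favour that member. The forecaster concluded that these two effects should largely cancel and that the two barriers would come out about the same.

The level is ωB97M-V/def2-TZVP//B3LYP-D3(BJ)/def2-SVP in the gas phase and the energies are given in electronic energy, unless something else is named; a barrier is counted from the reactant at its lowest located minimum. The blind forecast that the two barriers would come out about the same does not hold: the barrier in electronic energy above the reactant at its lowest located minimum at ωB97M-V/def2-TZVP//B3LYP-D3(BJ)/def2-SVP in the gas phase for the acetyl(methyl)amino member, 11.4 kcal/mol, is lower than that for the methyl member, 12.6 kcal/mol. As for the size of the gap, the blind forecast of 0.6 kcal/mol for the gap between the two barriers in electronic energy above the reactant at its lowest located minimum at ωB97M-V/def2-TZVP//B3LYP-D3(BJ)/def2-SVP in the gas phase came out 0.6 kcal/mol too small. Stated from one member to the other, the barrier in electronic energy above the reactant at its lowest located minimum at ωB97M-V/def2-TZVP//B3LYP-D3(BJ)/def2-SVP in the gas phase of the acetyl(methyl)amino member lies 1.2 kcal/mol below that of the methyl member.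

The varied group stands on the neighbour of C4. The bond to look at next is C4-N6, and then N1-C9. The charges are IAO charges and the bond orders are of Wiberg's kind, in the IAO basis, at B3LYP-D3(BJ)/def2-SVP. At the transition state of the methyl member, C4-N6 and N1-C9 are about equally far along, and C4-N6 and N1-C9 are about equally far along at the transition state of the acetyl(methyl)amino member. The transition state is central in both members. Side by side, the two members are about the same in the share of its change in bond order that C4-N6 has made, the share of its change in bond order that N1-C9 has made, the charge on C4, the charge on N6, the charge on N1 and the charge on C9, all at the transition state. Where the step ends, the reaction energy in electronic energy between the separate, relaxed molecules of the two sides at ωB97M-V/def2-TZVP//B3LYP-D3(BJ)/def2-SVP in the gas phase for the acetyl(methyl)amino member, -40.2 kcal/mol, is lower than that for the methyl member, -35.9 kcal/mol. The calculation also has a barrier of 9.8 kcal/mol in electronic energy above the reactant at its lowest located minimum at B3LYP-D3(BJ)/def2-SVP in the gas phase for the methyl member. Beside it stands a barrier of 8.8 kcal/mol in electronic energy above the reactant at its lowest located minimum at B3LYP-D3(BJ)/def2-SVP in the gas phase for the acetyl(methyl)amino member.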